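The drawing `COc1ccc([C:1](=[O:2])[CH:8]=[C:4]=[O:9])cc1.FC(F)(F)[CH:5]=[O:10]>>COc1ccc([C:1]2=[CH:8][C:4](=[O:9])[O:10][C@@H:5](C(F)(F)F)[O:2]2)cc1` places a para-methoxyphenyl group on C1, a trifluoromethyl group and one hydrogen on C5, and one hydrogen on C8. As drawn, from left to right, this step is a [4+2] cycloaddition of an alpha-oxoketene with a carbonyl compound to a 1,3-dioxin-4-one.

The ketene holds a chain of four atoms that enter the ring: O2, doubly bonded to C1; C1, joined by a single bond to C8; C8, doubly bonded to C4; and C4, the ketene carbon, which also carries the doubly bonded O9. C8 stands between the ketone carbon C1 and the ketene carbon C4. Trifluoroacetaldehyde offers the two atoms of its carbonyl group, C5 and O10, and these bridge the two ends of that chain. At one end, the O2-C5 bond forms. At the other end, the C4-O10 bond forms. Three double bonds of the reactants are affected by this ring closure: O2-C1 drops to a single bond, C8-C4 drops to a single bond, and C5-O10 drops to a single bond. Within the chain, C1-C8 rises to a double bond. The product, `COc1ccc([C:1]2=[CH:8][C:4](=[O:9])[O:10][C@@H:5](C(F)(F)F)[O:2]2)cc1`, has a new six-membered ring made of C1, C8, C4, O10, C5 and O2. In that ring, C5 bears O2, O10, the hydrogen and the trifluoromethyl group, and it is drawn as a stereocentre of one configuration. C4 bears O9 and O10 as the carbon of an ester group, and C1 bears the aryl group and O2 on the new double bond to C8.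

On geometries from B3LYP-D3(BJ)/def2-SVP throughout: electronic energies in the gas phase, with barriers from the complex of the two partners. At B3LYP-D3(BJ)/def2-SVP the saddle point lies 4.1 kcal/mol below the separated molecules and above the complex to which they first bind, 10.3 kcal/mol below them: the barriers here count from that complex. The depth of the complex is no sharp number here: in a double-zeta basis close partners borrow each other's basis functions, and that lowers both the complex and the transition state by a few kcal/mol against the separated molecules. At B3LYP-D3(BJ)/def2-SVP this step's barrier is 6.2 kcal/mol, at B3LYP-D3(BJ)/def2-TZVP 7.1 kcal/mol: a move by +0.9 kcal/mol. Eight of ten of the 248 steps of its class computed alike show a move between +0.8 kcal/mol and +2.4 kcal/mol, with a median of +1.7 kcal/mol: this step lies inside that span. The barrier at B3LYP-D3(BJ)/def2-SVP with the class's median added came within 0.9 kcal/mol of the barrier at B3LYP-D3(BJ)/def2-TZVP in eight of ten or more of these steps: allow for as much on a next step of the class. This step's own sum, 7.9 kcal/mol, misses its barrier at B3LYP-D3(BJ)/def2-TZVP by 0.8 kcal/mol: within the allowance; with nothing added the two barriers lie 0.9 kcal/mol apart; this step is one of the 248 steps counted.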